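In `c1cc([C:10](=[CH2:9])/[CH:3]=[CH:1]\[CH:11]=[CH:6]/[CH3:4])co1>>c1cc(/[C:10]([CH3:9])=[CH:3]/[CH:1]=[CH:11]\[CH:6]=[CH2:4])co1` H4-C9 has to be made and H4-C4 has to be broken: the hydrogen H4 leaves C4 at one end of the carbon chain and arrives on C9 at the other end. The starting material is an open triene: a chain of seven carbons, running C9, C10, C3, C1, C11, C6, C4, with three double bonds that alternate with single bonds. C9 is a methylene end. C4 is a methyl group on C6 and carries H4. A furan ring, five atoms with one oxygen, sits on C10, right next to the methylene end, and is joined through a ring carbon that has no bond to the oxygen. C3, C1, C11 and C6 each carry one hydrogen and no other group. Along the chain, C10-C9, C1-C3 and C6-C11 each drop to a single bond, while C3-C10, C11-C1 and C4-C6 each rise to a double bond. The product is again a triene, now with C4 as a methylene end bearing two hydrogens and C9 as a methyl group on C10 bearing three.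

A card (the numbers of one class's reactions, counted together) of this reaction's class rests on 38 reactions that we have computed ourselves; each is, as drawn, a [1,7]-sigmatropic hydrogen shift; they all start from a hepta-1,3,5-triene; for each the path counted is the one that forms the new double bonds in the (E) and (Z) forms. Among the card's reactions the group on the carbon next to the far end carbon of Z,Z-hepta-1,3,5-triene changes; that is all in which they differ as drawn. The setting: electronic energy, ωB97M-V/def2-TZVP//B3LYP-D3(BJ)/def2-SVP, the gas phase; a barrier is measured from the minimum at the reactant end of the path. 23.5 kcal/mol is the card's median barrier, and 22.1 kcal/mol to 24.2 kcal/mol holds eight of ten of its barriers. As an estimate for a member left out, the median of the others has a mean absolute error of 0.9 kcal/mol; for 97% of the members it lies within two kcal/mol. The estimate for this reaction is 23.4 kcal/mol: the median of the members beside it. This reaction's own calculation finds a barrier of 24.0 kcal/mol. Among the card's barriers this one lies inside the span that holds eight of ten. The estimate came out 0.6 kcal/mol too low, a miss smaller than the card's mean error of 0.9 kcal/mol. At the saddle point, the card has H4-C9 between 1.36 Å and 1.39 Å in eight of ten reactions and estimates 1.37 Å; calculated: 1.37 Å; the card has H4-C4 between 1.35 Å and 1.37 Å in eight of ten reactions and estimates 1.36 Å; calculated: 1.37 Å.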